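Student: The data set holds two channels from one reactant, both a shift of the methoxy group, so what is there to tell them apart?

Which bonds change in each channel, and what sets the two saddle points apart if the bonds are the same? Begin with the reactant, `C[O:7][C:6](=O)/[C:8](N)=[CH:9]\C`. The ester carbon C6 carries the methoxy oxygen O7 and is bonded to C8. C8 bears the amino group and is drawn with a double bond to C9, which carries a hydrogen and a methyl group.

Now set the product of channel 2 beside it: `C[O:7][CH:9](C)[C:8](N)=[C:6]=O`. O7 sits on C9. In the list of changes, C9-O7 forms and O7-C6 breaks. C9-C8 drops to a single bond, and C8-C6 rises to a double bond, which gives the ketene unit drawn in the product. The four atoms O7, C6, C8 and C9 are the reacting atoms, and at the saddle point they form a ring of four atoms.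

Channel 1 has the same four changes and the same ring of four atoms. Its product is written `C[O:7][C@H:9](C)[C:8](N)=[C:6]=O`: C9, which holds four different groups in the product, is drawn there with a defined configuration, while the product of channel 2 is drawn without one. The fork is thus one of name and drawing and not of bonds. The two channels are one and the same reaction, which gives both enantiomers, and any gap between their numbers comes only from the shapes of the structures computed, not from the hand or stereo mark drawn. Three questions are open. How far has the breaking bond come in each saddle point? What charge does the shifting oxygen carry there? How high does each saddle point stand?

A word on the quantities: the bond orders are of Wiberg's kind, in the IAO basis and the charges are IAO charges, at B3LYP-D3(BJ)/def2-SVP on the data set's geometries. For the breaking bond, O7-C6 has made 42% of its change in bond order at the transition state of channel 2. In the other channel, C6-O7 has made 45% of its change in bond order at the transition state of channel 1. Within channel 1 the forming and the breaking bond can be set side by side: C9-O7 and C6-O7 are about equally far along at the transition state of channel 1. As to where the saddle points stand between the two sides, the transition state is central in both channels.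

Next the oxygen. The calculation gives -0.34 e on O7 at the transition state of channel 2, and it gives -0.36 e on O7 at the transition state of channel 1. For the rest of the ring, the two channels are about the same in the share of its change in bond order that C9-O7 has made, the charge on C9 and the charge on C6, all at the transition state.

Now the energies, and the convention comes before them: barriers are counted from the reactant as the data set optimised it on its own; unless something else is named they are given in electronic energy, in the gas phase, at B3LYP-D3/TZVP. The energies are the RGD1 data set's own, at B3LYP-D3/TZVP; the set assigned each saddle point to its reaction with a trained classifier and reports no path followed from any of them at a DFT level; bond orders and charges are ours, at B3LYP-D3(BJ)/def2-SVP on the data set's geometries.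

What does the shift cost between the two sides? The calculation finds that the reaction energy in electronic energy at B3LYP-D3/TZVP in the gas phase (between the molecules of the two sides, each as the data set optimised it on its own) on channel 1, 30.5 kcal/mol, and that on channel 2, 30.5 kcal/mol, are about the same.

And how high are the two barriers? The calculation finds that from channel 1 to channel 2 the barrier in electronic energy at B3LYP-D3/TZVP in the gas phase (above the reactant as the data set optimised it on its own) goes down by 2.7 kcal/mol, from 67.9 kcal/mol to 65.2 kcal/mol. On the verdict, channel 2 has a lower saddle point than channel 1, of the channels that the data set holds from this reactant, but both are the same reaction, so this is not a choice between products.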